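Take the reaction as drawn: `CC(=O)N(C)[C:10]1=[CH:9][CH:5]=[C:6](C)[CH2:1][S:3](=O)(=O)[CH2:4]1>>CC(=O)N(C)[C:10](/[CH:9]=[CH:5]\[C:6](C)=[CH2:1])=[CH2:4].O=[S:3]=O`. As drawn, from left to right, this step is a cheletropic loss of sulfur dioxide from a 2,7-dihydrothiepine 1,1-dioxide to a hexa-1,3,5-triene whose middle double bond is cis along the chain.

What sits on the reacting atoms? S3 carries two oxygens and has two carbon neighbours, the methylene carbons C1 and C4. What stands next to those two carbons? C1 is bonded to C6, which carries a methyl group. C4 is bonded to C10, which carries the nitrogen of an amide, and that nitrogen bears a methyl group and an acetyl group. How large is the ring? Count seven atoms: S3, C1, C6, C5, C9, C10 and C4, with C4 bonded back to S3. C5 and C9 each carry one hydrogen. The ring of the reactant has two double bonds, C6-C5 and C9-C10, and a single bond, C5-C9, joins them.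

Which bonds break? Two of them: C1-S3 and C4-S3. S3 leaves with both its oxygens as sulfur dioxide, the second product, and no new bond forms between any two atoms of the ring. What happens to the six carbons that stay behind? They make an open chain that runs from C1 to C4. C1-C6 rises to a double bond, C5-C9 rises to a double bond, and C10-C4 rises to a double bond. C6-C5 drops to a single bond, and C9-C10 drops to a single bond.

A barrier is counted from the reactant at its lowest located minimum; barriers are told in electronic energy, at B3LYP-D3(BJ)/def2-SVP; no structure was relaxed in a solvent model: each such model acts on the gas-phase geometries as they are. For this step a barrier of 19.9 kcal/mol in the gas phase stands beside one of 20.2 kcal/mol in a conductor-like polarizable continuum model of toluene: a change of +0.3 kcal/mol. Across the 137 steps counted in this class, the shifts centre on a median of +0.6 kcal/mol, with eight of ten inside +0.1 kcal/mol to +0.8 kcal/mol; this step belongs to those counted and lies within that span. Turning to a further step of this class, add 0.6 kcal/mol to its barrier in the gas phase to estimate the one in the conductor-like model of toluene, plus or minus 0.5 kcal/mol (so far does the span reach from its median); the margin takes up the spread of the shift: how near a continuum model comes to a real solvent is another matter; with 0.5 kcal/mol of margin on 0.6 kcal/mol, eight cases of ten share the sign of the shift, while its size runs from +0.1 kcal/mol to +0.8 kcal/mol. Carried out on this step, the rule gives 19.9 kcal/mol plus 0.6 kcal/mol, that is 20.5 kcal/mol, and the calculation in the conductor-like model of toluene has 20.2 kcal/mol; the two lie 0.3 kcal/mol apart, inside the margin; with nothing added the gap would be the same, 0.3 kcal/mol. On the same geometries the more reliable ωB97M-V/def2-TZVP gives this step a gas-phase barrier of 35.3 kcal/mol.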